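The bonds to be made and broken in `c1ccc([N-:4][N+:5]#[CH:3])cc1.c1coc([C:9]#[N:6])n1>>c1ccc(-[n:4]2[n:5][cH:3][n:6][c:9]2-c2ncco2)cc1` number two new ones and no lost one: C3-N6 forms between the carbon end of a three-atom chain and the cyano nitrogen of its partner, and N4-C9 forms between the nitrogen end of that chain and the cyano carbon. The chain runs C3, N5, N4. C3 carries one hydrogen and a triple bond to N5, N5 carries the formal positive charge, and N4 carries the formal negative charge and a phenyl ring. The partner is an oxazole, a five-membered ring of three carbons, one oxygen and one nitrogen. Its cyano group consists of C9, triple-bonded to N6, and C9 stands on the ring carbon between the ring oxygen and the ring nitrogen. The product has a new ring of five atoms, made up of N4, N5, C3, N6 and C9, in which the formal charges are gone. In this ring C3 bears its hydrogen, N4 bears the phenyl ring, and C9 bears the oxazole ring.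

The numbers of 55 reactions of our own computing, each, as drawn, a 1,3-dipolar cycloaddition of a nitrile imine to a nitrile, stand together on a card (a summary in numbers, counted over reactions of one class) of this reaction's class; without exception they pair a nitrile imine with a nitrile whose cyano group stands on a saturated carbon or an aromatic ring, a cyanoformate ester, a carbamoyl cyanide, a sulfonyl cyanide, or an N,N-disubstituted cyanamide. The level is ωB97M-V/def2-TZVP//B3LYP-D3(BJ)/def2-SVP in the gas phase, the energies are electronic, and a barrier counts from the separated molecules. 5.7 kcal/mol is the card's median barrier, and 2.1 kcal/mol to 8.5 kcal/mol holds eight of ten of its barriers. As an estimate for a member left out, the median of the others has a mean absolute error of 2.3 kcal/mol; for 47% of the members it lies within two kcal/mol. The other members' median gives this reaction 5.6 kcal/mol. Computed, this reaction's barrier comes to 7.4 kcal/mol. This reaction's barrier falls inside the span of eight of ten of the card's barriers. The estimate missed by 1.8 kcal/mol, too low; that is smaller than the card's mean error of 2.3 kcal/mol. At the saddle point, eight of ten of the card's reactions show C3-N6 at 1.96 Å to 2.38 Å; estimate 2.11 Å, calculation 2.06 Å; eight of ten of the card's reactions show N4-C9 at 2.14 Å to 2.70 Å; estimate 2.34 Å, calculation 2.40 Å. N4-C9 is the longer of the two forming bonds in the card's estimate and in the calculation alike.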